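In `C[Si](C)(C)C[CH2:2][C:8][N:9](C)C>>C[Si](C)(C)C/[CH:2]=[CH:8]/[N:9](C)C`, the bond to make is H2-C8 and the bond to break is H2-C2. As drawn, from left to right, this step is a 1,2-shift of hydrogen in a singlet carbene.

Read the reactant, `C[N:9](C)[C:8][CH2:2]C[Si](C)(C)C`, from the silicon end: a silicon atom carrying three methyl groups, a methylene carbon, then C2, then C8, then N9, which carries two methyl groups. Neither the reactant nor the product holds a ring, and the chain stays open from silicon to nitrogen. C8 is the carbene carbon. It has two neighbours, C2 and N9, and it bears no hydrogen. C2 is a saturated carbon with four neighbours: C8, the methylene carbon on silicon, H2 and a second hydrogen. C2-C8 is drawn as a single bond in the reactant. H2 is the hydrogen in question: it is bonded to C2 in the reactant and to C8 in the product, the atom next door. The second hydrogen on C2 stays on C2. The silicon atom, its three methyl groups and the methylene carbon are drawn the same on both sides, and the two methyl groups on N9 are too. The two structures are isomers: every atom of the reactant stands in the product.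

The product, `C[N:9](C)/[CH:8]=[CH:2]/C[Si](C)(C)C`, is an enamine. C2-C8 rises to a double bond, and H2-C8 is the new bond to hydrogen. C2 now bears one hydrogen, the methylene carbon and C8, while C8 now bears the former H2, N9 and C2. The double bond is drawn with N9 and the methylene carbon trans to each other.

Both barriers count from the reactant at its lowest located minimum, at B3LYP-D3(BJ)/def2-SVP in the gas phase, with geometries and harmonic frequencies of that level; in this class one molecule passes through the saddle point. Added here is the change in zero-point energy, the energy that a molecule's vibrations keep even at absolute zero. In electronic energy 28.2 kcal/mol, with zero-point energy 24.9 kcal/mol: this reaction's correction comes to -3.3 kcal/mol. 117 reactions counted for the class: a median correction of -2.0 kcal/mol, four in five between -2.6 kcal/mol and -1.6 kcal/mol. Among these reactions a correction of -2.0 kcal/mol brought the electronic barrier to the one with zero-point energy, within a margin of 0.6 kcal/mol, in at least four cases in five. 28.2 kcal/mol less 2.0 kcal/mol leaves 26.2 kcal/mol; computed: 24.9 kcal/mol; the gap, 1.3 kcal/mol, lies outside the margin.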